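`[N-:6]=[N+:5]=[O:2].C[C:3](C1CCCC1)=[CH2:8]>>C[C@:3]1(C2CCCC2)[N:6]=[N:5][O:2][CH2:8]1`

`[N-:6]=[N+:5]=[O:2].C[C:3](CC#N)=[CH2:8]>>C[C@:3]1(CC#N)[N:6]=[N:5][O:2][CH2:8]1`

The pair shown is made of two reactions of a single class: each time, from left to right as drawn, a 1,3-dipolar cycloaddition of nitrous oxide to an alkene.

One change between the two: the group on C3 is cyclopentyl in the cyclopentyl member and cyanomethyl in the cyanomethyl member. Left-hand side, both members: two molecules. One is nitrous oxide, drawn with a negative charge on N6 and a positive charge on N5, with O2 at the other end of the chain. The other is an alkene: C8 is its methylene end, and C3 carries a methyl group and the changed group. Right-hand side, both members: one molecule, a five-membered ring of C3, N6, N5, O2 and C8, with no formal charges left. Two bonds are new: O2-C8 forms and N6-C3 forms. Nothing is cut outright, but two double bonds are gone: C8-C3 drops to a single bond, and O2-N5 drops to a single bond. Now the changed group. It stands on C3 on both sides, on an atom whose bonds change: an alkene carbon on the left, a ring carbon bonded to N6 on the right. In the cyclopentyl member, a ring carbon of the cyclopentyl group is the atom attached to C3. In the cyanomethyl member, a methylene is attached to C3, and the cyano group stands on that methylene, one atom off C3.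

One definition serves both members: right-hand side less left-hand side, taken between the separate, relaxed molecules of the two sides; the four numbers rest on the structures optimised at B3LYP-D3(BJ)/def2-SVP; lower means further towards the negative; at 1.0 kcal/mol or less apart, two reaction energies are too close to call; what is compared throughout is the electronic reaction energy in the gas phase.

At B3LYP-D3(BJ)/def2-SVP the reaction energy of the cyclopentyl member is -9.5 kcal/mol and that of the cyanomethyl member -6.8 kcal/mol: the cyclopentyl member is lower in reaction energy by 2.7 kcal/mol.

The cyclopentyl member has a reaction energy of -13.9 kcal/mol at ωB97M-V/def2-TZVP, the cyanomethyl member one of -11.4 kcal/mol: the cyclopentyl member is lower in reaction energy by 2.5 kcal/mol.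

Run the cyanomethyl member's reaction forwards and the cyclopentyl member's backwards, on paper: the energy of that exchange is the cyanomethyl member's reaction energy less the cyclopentyl member's.

The cyclopentyl member's reaction energy shifts by -4.4 kcal/mol between B3LYP-D3(BJ)/def2-SVP and ωB97M-V/def2-TZVP; the cyanomethyl member's shifts by -4.6 kcal/mol: the difference goes from +2.7 kcal/mol to +2.5 kcal/mol, a change of 0.2 kcal/mol.

For 245 counted pairs from 216 reactions of the class, 0.6 kcal/mol is the median size of a difference's change, 4.7 kcal/mol that of a reaction energy's shift; in eight pairs out of ten the change is 1.0 kcal/mol or less; 179 pairs can be ranked at B3LYP-D3(BJ)/def2-SVP, and at ωB97M-V/def2-TZVP the ranking is unchanged in 163, reversed in none and lost, as too close, in 16; this pair is one of the pairs counted for the class.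

If a pair is a new one of this class, carry the difference at B3LYP-D3(BJ)/def2-SVP over unchanged; eight times out of ten the difference at ωB97M-V/def2-TZVP lies within 1.0 kcal/mol of that; the lower member stays the lower in 163 of 179 pairs that can be ranked; a difference changes by 0.6 kcal/mol in the median, a reaction energy on its own shifts by 4.7 kcal/mol: at least twice as much; what is measured is the change of level, not the error of either level.

Carried over unchanged, this pair's difference would be off by 0.2 kcal/mol, within the 1.0 kcal/mol allowed; the cyclopentyl member stays the lower member, at B3LYP-D3(BJ)/def2-SVP and at ωB97M-V/def2-TZVP.

How often such an estimate holds was counted on some computed cases of the class; for further cases it may hold less often.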